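`CN(C)C(=O)[N-:7]/[N+:6](C)=[N:4]/C.C[C:5]#[CH:8]`

Question: which bonds change in this step between an azimine and propyne, and what does its barrier come to? As drawn, methyl groups sit on N4 and N6, a carbonyl bearing a dimethylamino group sits on N7, and a methyl group sits on C5 of the alkyne: `CN(C)C(=O)[N-:7]/[N+:6](C)=[N:4]/C.C[C:5]#[CH:8]>>CN(C)C(=O)[N:7]1[N:6](C)[N:4](C)[C:5](C)=[CH:8]1`. As drawn, from left to right, this step is a 1,3-dipolar cycloaddition of an azimine to an alkyne. The azimine `C/[N:4]=[N+:6](\C)[N-:7]C(=O)N(C)C` is an open chain of three nitrogens, N4, N6 and N7. N4 is the end bearing a methyl group, and a double bond joins it to the central N6. N6 bears the second methyl group and a formal positive charge. N7, at the other end, is joined to N6 by a single bond, bears a formal negative charge, and carries the carbonyl carbon. The alkyne `[CH:8]#[C:5]C` has a triple bond between C5 and C8. C5 is the internal carbon and bears the methyl group; C8 is the terminal carbon and bears a hydrogen. The two ends of the nitrogen chain, N4 and N7, are the atoms that take up the two alkyne carbons. N4 is paired with C5, the carbon bearing the methyl group, and N7 with C8, the carbon bearing the hydrogen. Two bonds form: N4-C5 and N7-C8. In the same step N4-N6 drops to a single bond and C5-C8 drops to a double bond. N6-N7 is drawn as a single bond on both sides. The product `C[C:5]1=[CH:8][N:7](C(=O)N(C)C)[N:6](C)[N:4]1C` carries no formal charges, and what is new in it is a five-membered ring of N7, N6, N4, C5 and C8, with C5-C8 as its one double bond. N4 and N6 each bear a methyl group and two ring neighbours, N7 bears the carbonyl carbon and two ring neighbours, C5 bears its methyl group and C8 its hydrogen. In this class two molecules meet at the saddle point; level, geometries and harmonic frequencies: B3LYP-D3(BJ)/def2-SVP; ideal gases, 298.15 K, 1 atm each; barriers count from the separated molecules. From electronic to Gibbs free energy a barrier adds three changes: zero-point energy, thermal enthalpy, and entropy times minus the temperature. The barrier goes from 11.6 kcal/mol in electronic energy to 25.7 kcal/mol in free energy: by +14.1 kcal/mol. The entropy term alone comes to +13.4 kcal/mol: at the saddle point two molecules move as one unit, and free motion has turned into vibration. Four in five of 338 counted reactions of the class show a correction from +12.1 kcal/mol to +14.7 kcal/mol, median +13.7 kcal/mol; here it lies inside that range. For a further reaction of the class: its electronic barrier plus 13.7 kcal/mol, margin 1.6 kcal/mol: enough in at least four of five counted reactions. Here: 25.3 kcal/mol by the sum, 25.7 kcal/mol by the calculation: 0.4 kcal/mol apart, inside the margin.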